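`CO/[CH:2]=[CH:1]/[CH:9]=[CH2:8].COC[CH:5]=[S:4]`

Today, class, start with the ring of reacting atoms at the saddle point: six atoms, C2, C1, C9, C8, S4 and C5. Where do they come from? Here is the step as drawn: `CO/[CH:2]=[CH:1]/[CH:9]=[CH2:8].COC[CH:5]=[S:4]>>COC[C@@H:5]1[C@H:2](OC)[CH:1]=[CH:9][CH2:8][S:4]1`. The step drawn here, read from left to right, is a hetero-Diels-Alder reaction of a diene with a thiocarbonyl compound.

Read the left side. C2 carries the methoxy group, and C8 is the methylene end of the four-carbon chain. C5 carries the methoxymethyl group and is doubly bonded to S4. What has to happen? Two bonds form, C2-C5 and C8-S4. C5-S4 drops to a single bond, C2-C1 and C9-C8 each drop to a single bond, and C1-C9 rises to a double bond. The transition state has the endo shape.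

The saddle point and the minima on both sides were optimised at B3LYP-D3(BJ)/def2-SVP, and every other level you meet today is a single point on those geometries. So how high is the barrier at each level? How far does that number differ from one level to the next? And what energy separates the two sides of the step?

One convention comes ahead of any number: energies are given in electronic energy at B3LYP-D3(BJ)/def2-SVP in the gas phase and a barrier is counted from the separated molecules, unless something else is named.

Take the shifts ahead of the barriers. Begin with the two levels that share a basis set. With B3LYP-D3(BJ)/def2-SVP as the reference, M06-2X/6-311+G(d,p)//B3LYP-D3(BJ)/def2-SVP gives a barrier, counted from the separated molecules, that is 4.3 kcal/mol higher, in electronic energy in the gas phase. Now the other level with that basis set: with B3LYP-D3(BJ)/def2-SVP as the reference, ωB97X-D/6-311+G(d,p)//B3LYP-D3(BJ)/def2-SVP gives a barrier, counted from the separated molecules, that is 7.3 kcal/mol higher, in electronic energy in the gas phase. Last, the level that keeps the basis set of the geometry's own level: with B3LYP-D3(BJ)/def2-SVP as the reference, PBE0-D3(BJ)/def2-SVP//B3LYP-D3(BJ)/def2-SVP gives a barrier, counted from the separated molecules, that is 1.4 kcal/mol lower, in electronic energy in the gas phase.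

And the barriers themselves? Keep the same order, and start from the reference. The calculation gives the step a 2.3 kcal/mol barrier at B3LYP-D3(BJ)/def2-SVP in the gas phase, in electronic energy, above the separated molecules. Next in line stands a 6.6 kcal/mol barrier at M06-2X/6-311+G(d,p)//B3LYP-D3(BJ)/def2-SVP in the gas phase, in electronic energy, above the separated molecules. Then comes a 9.6 kcal/mol barrier at ωB97X-D/6-311+G(d,p)//B3LYP-D3(BJ)/def2-SVP in the gas phase, in electronic energy, above the separated molecules. Last comes a 0.9 kcal/mol barrier at PBE0-D3(BJ)/def2-SVP//B3LYP-D3(BJ)/def2-SVP in the gas phase, in electronic energy, above the separated molecules, and beside it stands a 2.8 kcal/mol barrier at PBE0-D3(BJ)/def2-SVP//B3LYP-D3(BJ)/def2-SVP in the gas phase, in electronic energy, above the complex of the two partners. Keep basis-set superposition in mind: with a double-zeta basis, partners that sit close use each other's basis functions, so the complex and the saddle point both come out a few kcal/mol too low relative to the separated molecules.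

What about the two ends of the step? Take the levels in the same order once more. The reference level gives the step a reaction energy of -37.1 kcal/mol at B3LYP-D3(BJ)/def2-SVP in the gas phase, in electronic energy, between the separate, relaxed molecules of the two sides. Next in line stands a reaction energy of -39.5 kcal/mol at M06-2X/6-311+G(d,p)//B3LYP-D3(BJ)/def2-SVP in the gas phase, in electronic energy, between the separate, relaxed molecules of the two sides. Then comes a reaction energy of -38.5 kcal/mol at ωB97X-D/6-311+G(d,p)//B3LYP-D3(BJ)/def2-SVP in the gas phase, in electronic energy, between the separate, relaxed molecules of the two sides. Last comes a reaction energy of -45.8 kcal/mol at PBE0-D3(BJ)/def2-SVP//B3LYP-D3(BJ)/def2-SVP in the gas phase, in electronic energy, between the separate, relaxed molecules of the two sides.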